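`C[C:4]#[N+:5][CH-:2]/[C:7](C)=[N:6]/C(F)F`

The bond to make is C4-N6, and the bonds that change their order are C4-N5, C7-N6 and C2-C7: `C[C:4]#[N+:5][CH-:2]/[C:7](C)=[N:6]/C(F)F>>C[c:4]1[n:5][cH:2][c:7](C)[n:6]1C(F)F`. The step drawn here, read from left to right, is a ring closure of a C-imidoyl nitrile ylide to an imidazole.

Reading the reactant along its chain: a methyl group on C4, C4 triple-bonded to N5, N5 bonded to C2, C2 bonded to C7, and C7 double-bonded to N6. N6 carries a difluoromethyl group, C7 also bears a methyl group, and C2 bears one hydrogen. The formal charges as drawn are plus on N5 and minus on C2, so the charges stand on neighbouring atoms and the molecule is neutral overall. The five atoms C4, N5, C2, C7 and N6 make an open chain, with C4 and N6 at its two ends.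

C4-N6 forms and joins those two ends, so a ring closes. C4-N5 drops from a triple bond to a double bond. C7-N6 drops to a single bond. C2-C7 rises to a double bond. Nothing breaks outright here, and reactant and product are isomers. The groups on the chain stay on the atoms that carry them in the reactant.

The product `C[c:7]1[cH:2][n:5][c:4](C)[n:6]1C(F)F` is a five-membered ring, an imidazole, with both formal charges gone. N6 now bears three single bonds, one of them to the difluoromethyl group, and C4 bears its methyl group between the ring nitrogens N5 and N6.

Counted from the reactant at its lowest located minimum: electronic energies, gas phase, geometries from B3LYP-D3(BJ)/def2-SVP throughout. This step's barrier is 1.3 kcal/mol at B3LYP-D3(BJ)/def2-SVP and 1.3 kcal/mol at ωB97M-V/def2-TZVP: it moves by 0.0 kcal/mol. Over 43 steps of the class, computed alike, that change has a median of -0.5 kcal/mol; its middle eight tenths run from -0.9 kcal/mol to +1.0 kcal/mol: this step lies inside that span. A small median move, -0.5 kcal/mol: what counts on a next step of this class computed alike is the allowance, 1.5 kcal/mol around the barrier at B3LYP-D3(BJ)/def2-SVP with the median added: it held in eight of ten or more of these steps. This step's own sum, 0.8 kcal/mol, misses its barrier at ωB97M-V/def2-TZVP by 0.5 kcal/mol: within the allowance; with nothing added the two barriers lie 0.0 kcal/mol apart; this step is one of the 43 steps counted.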